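What can be trusted before any energy is named? Only the drawing, so that comes first. The reactant is `C=[C:4](N)[CH:6](N)[NH:8][CH:7](N)O`. C4 is a vinylic carbon that carries an amino group and a terminal methylene end. Its neighbour C6 bears an amino group and is joined to N8. N8 is joined in turn to C7, and C7 carries an amino group, a hydroxyl group and the hydrogen H7.

Which bonds have to change to reach the products `N[C-:7](O)/[NH+:8]=[CH:6]/N` and `C=[CH:4]N`? C7-H7 breaks. C4-H7 forms. C6-C4 breaks. One molecule becomes two fragments. The fragment that keeps C6, N8 and C7 is drawn with a formal positive charge on N8 and a formal negative charge on C7. The other fragment keeps C4, now with the former H7 on it.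

The drawing carries no energies. How high does the saddle point of this hydrogen shift with fragmentation lie, and how far does that number depend on the level that is asked? A convention is needed before any value: the level is B3LYP-D3(BJ)/def2-SVP in the gas phase and the energies are given in electronic energy, unless something else is named; a barrier is counted from the minimum at the reactant end of the path.

At the geometry's own level, the optimised saddle point corresponds to a barrier in electronic energy above the minimum at the reactant end of the path at B3LYP-D3(BJ)/def2-SVP in the gas phase that comes to 62.6 kcal/mol. And where does the path end? For the product side the same calculation has a reaction energy of 48.4 kcal/mol in electronic energy between the minima at the two ends of the path at B3LYP-D3(BJ)/def2-SVP in the gas phase.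

What does a single point give when the name of the level lacks the dispersion term? The answer is a barrier in electronic energy above the minimum at the reactant end of the path at B3LYP/def2-SVP//B3LYP-D3(BJ)/def2-SVP in the gas phase that comes to 63.2 kcal/mol. Beside it stands a reaction energy of 46.0 kcal/mol in electronic energy between the minima at the two ends of the path at B3LYP/def2-SVP//B3LYP-D3(BJ)/def2-SVP in the gas phase. As for the difference, going from B3LYP-D3(BJ)/def2-SVP to B3LYP/def2-SVP//B3LYP-D3(BJ)/def2-SVP, in electronic energy in the gas phase, moves the barrier, counted from the minimum at the reactant end of the path, by 0.7 kcal/mol, which counts as about the same.

What about the remaining level, which differs in both parts of its name? There the result is a barrier in electronic energy above the minimum at the reactant end of the path at M06-2X/def2-TZVP//B3LYP-D3(BJ)/def2-SVP in the gas phase that comes to 73.0 kcal/mol. The two ends of the path are separated by a reaction energy of 56.4 kcal/mol in electronic energy between the minima at the two ends of the path at M06-2X/def2-TZVP//B3LYP-D3(BJ)/def2-SVP in the gas phase. How large is the shift in the climb? In the computed values, going from B3LYP-D3(BJ)/def2-SVP to M06-2X/def2-TZVP//B3LYP-D3(BJ)/def2-SVP, in electronic energy in the gas phase, raises the barrier, counted from the minimum at the reactant end of the path, by 10.4 kcal/mol.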